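On seeing `[H]/N=[CH:7]\[C@@H:9](C)[C:5](N)=[O:1]` set beside `[H]/N=[CH:7]\[O:1]/[C:5](N)=[CH:9]\C`, the forecaster thought of a shift of the imine carbon C7 from carbon to oxygen. It pictured C9, C5, O1 and C7 joined in a closed ring of four atoms at the saddle point. The drawn structures say what has to happen: C9-C7 breaks, C7-O1 forms, C9-C5 rises to a double bond, and C5-O1 drops to a single bond.

How high would the barrier be? The forecaster reasoned that a migration of an unsaturated carbon through so tight a ring is disfavoured by its orbitals. It thought that the migrating group would have no good way to invert or rotate inside the ring. The forecaster argued that the lone pair of the imine nitrogen could steady the migrating centre, and that the amino group on C5 would make O1 a better nucleophile toward C7. The methyl group on C9 was thought to help the new double bond along. The forecaster judged that these aids would only trim the barrier.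

What would the saddle point look like? The forecaster expected the new bond to oxygen to be clearly engaged yet short of a full bond. It expected the old carbon-carbon bond to be stretched, and that both partial bonds would be developed to a like degree. The forecaster reasoned that giving up a carbonyl group and a carbon-carbon bond should leave the product above the reactant. It concluded that the transition state would be central.

Now the calculation, beginning with its course: the path runs in one stage. The reacting atoms form a ring of four atoms at the transition state.

The bond to be lost comes next. The optimised structures have C9-C7 at 1.53 Å at the reactant end of the path and C9-C7 at 2.09 Å at the transition state. On this distance, the forecast of 2.05 Å for C9-C7 came out 0.04 Å too short, which counts as a hit.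

Then the bond to be made. The saddle point shows C7-O1 at 1.73 Å, and the path ends with C7-O1 at 1.37 Å at the product end of the path. The blind forecast of 1.85 Å for C7-O1 at the transition state came out 0.12 Å too long, which counts as a hit.

How far have the bonds come in electronic terms? A word on definitions: by bond order is meant the Wiberg bond order in the IAO basis, by charge the IAO charge, at B3LYP-D3(BJ)/def2-SVP. The two partial bonds carry a bond order of 0.52 for C7-O1 at the transition state and a bond order of 0.41 for C9-C7. Within the amide skeleton the calculation finds a bond order of 1.22 for C9-C5 and a bond order of 1.29 for C5-O1. Counted as progress, C7-O1 has made 50% of its change in bond order, and C9-C7 has made 59% of its change in bond order. Across the pair, the two forming and breaking bonds have made 55% of their change in bond order on average. As to the place of the saddle point along the path, the blind forecast that the transition state would be central holds: the transition state is central.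

Where does the charge go on the way up? The migrating carbon appears as C7 with a charge of 0.05 e at the reactant end of the path and as C7 with a charge of 0.18 e at the transition state. The carbon that it leaves is C9 with a charge of -0.18 e at the reactant end of the path and C9 with a charge of -0.32 e at the transition state.

Last come the energies, with their convention: barriers are counted from the minimum at the reactant end of the path; unless something else is named they are given in electronic energy, in the gas phase, at M06-2X/def2-TZVP//B3LYP-D3(BJ)/def2-SVP. The two ends of the path are separated by a reaction energy in electronic energy between the minima at the two ends of the path at M06-2X/def2-TZVP//B3LYP-D3(BJ)/def2-SVP in the gas phase that comes to 22.0 kcal/mol. For the climb itself, the barrier in electronic energy above the minimum at the reactant end of the path in the gas phase, always with the saddle point and the minima on both sides as optimised at B3LYP-D3(BJ)/def2-SVP, comes to 64.3 kcal/mol at B3LYP-D3(BJ)/def2-SVP, 66.7 kcal/mol at ωB97M-V/def2-TZVP and 66.6 kcal/mol at M06-2X/def2-TZVP. Concerning that height, the blind forecast of 45.0 kcal/mol for the barrier in electronic energy above the minimum at the reactant end of the path at M06-2X/def2-TZVP//B3LYP-D3(BJ)/def2-SVP in the gas phase came out 21.6 kcal/mol too low.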